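`CC(C)C[C:7]([C-:8](C#N)[N+:3](C)=[CH2:4])=[O:9]`

Three groups sit on or next to the reacting atoms in this case. The carbonyl carbon C7 bears an isobutyl group and is double-bonded to O9. Its neighbour C8 carries the cyano group and a formal negative charge, and it is bonded to N3. N3 carries a methyl group and a formal positive charge, and it is double-bonded to the methylene end C4. The reaction as drawn is `CC(C)C[C:7]([C-:8](C#N)[N+:3](C)=[CH2:4])=[O:9]>>CC(C)C[C:7]1=[C:8](C#N)[N:3](C)[CH2:4][O:9]1`. As drawn, from left to right, this step is a ring closure of an acyl azomethine ylide to a 4-oxazoline.

One bond forms, C4-O9, and it joins the methylene end to the carbonyl oxygen. The atoms C7, C8, N3, C4 and O9 make up the five-membered ring of the product as drawn. In that drawing C8-C7 rises to a double bond, while N3-C4 and C7-O9 each drop to a single bond. Both formal charges are absent from the product.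

The case under discussion is narrow: one saddle point and one set of geometries. The saddle point and the minima on both sides were optimised at B3LYP-D3(BJ)/def2-SVP, and every other level is a single point on those geometries. How high is the barrier at the geometry's own level? What do the other levels give for this saddle point, and how far does each lie from that first value?

Barriers are counted from the reactant at its lowest located minimum; unless something else is named they are given in electronic energy, in the gas phase, at B3LYP-D3(BJ)/def2-SVP. The calculation assigns the closure a 9.2 kcal/mol barrier in electronic energy above the reactant at its lowest located minimum at B3LYP-D3(BJ)/def2-SVP in the gas phase. The single points open with an 8.2 kcal/mol barrier in electronic energy above the reactant at its lowest located minimum at B3LYP-D3(BJ)/6-31G(d)//B3LYP-D3(BJ)/def2-SVP in the gas phase. The next level in the series returns a 9.8 kcal/mol barrier in electronic energy above the reactant at its lowest located minimum at M06-2X/6-311+G(d,p)//B3LYP-D3(BJ)/def2-SVP in the gas phase. Two further levels share one functional and differ in basis set: one yields an 8.0 kcal/mol barrier in electronic energy above the reactant at its lowest located minimum at ωB97X-D/6-311+G(d,p)//B3LYP-D3(BJ)/def2-SVP in the gas phase, and the other gives an 8.2 kcal/mol barrier in electronic energy above the reactant at its lowest located minimum at ωB97X-D/def2-TZVP//B3LYP-D3(BJ)/def2-SVP in the gas phase.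

Now the two ends of the step. The closure comes out with a -3.4 kcal/mol reaction energy in electronic energy between the separate, relaxed molecules of the two sides at B3LYP-D3(BJ)/def2-SVP in the gas phase. The single points, in the same sequence, begin with a -5.0 kcal/mol reaction energy in electronic energy between the separate, relaxed molecules of the two sides at B3LYP-D3(BJ)/6-31G(d)//B3LYP-D3(BJ)/def2-SVP in the gas phase and a -8.2 kcal/mol reaction energy in electronic energy between the separate, relaxed molecules of the two sides at M06-2X/6-311+G(d,p)//B3LYP-D3(BJ)/def2-SVP in the gas phase. Of the remaining two levels, one shows a -7.9 kcal/mol reaction energy in electronic energy between the separate, relaxed molecules of the two sides at ωB97X-D/6-311+G(d,p)//B3LYP-D3(BJ)/def2-SVP in the gas phase, and the other shows a -8.4 kcal/mol reaction energy in electronic energy between the separate, relaxed molecules of the two sides at ωB97X-D/def2-TZVP//B3LYP-D3(BJ)/def2-SVP in the gas phase.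

This leaves the barriers, each placed against the geometry's own level. Set against B3LYP-D3(BJ)/def2-SVP, M06-2X/6-311+G(d,p)//B3LYP-D3(BJ)/def2-SVP moves the barrier, counted from the reactant at its lowest located minimum, by 0.6 kcal/mol, which counts as about the same, both in electronic energy in the gas phase. Within the pair that shares a functional, set against B3LYP-D3(BJ)/def2-SVP, ωB97X-D/6-311+G(d,p)//B3LYP-D3(BJ)/def2-SVP lowers the barrier, counted from the reactant at its lowest located minimum, by 1.2 kcal/mol, both in electronic energy in the gas phase. For the remaining member of that pair, set against B3LYP-D3(BJ)/def2-SVP, ωB97X-D/def2-TZVP//B3LYP-D3(BJ)/def2-SVP moves the barrier, counted from the reactant at its lowest located minimum, by 1.0 kcal/mol, which counts as about the same, both in electronic energy in the gas phase.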